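Two bonds have to break in `O=[C:9]1[CH2:4][CH:2]=[CH:1][C@@H:5](Cc2ccccc2)[O:6]1`: C4-C9 and C5-O6. The molecule is a six-membered ring with a carbonyl group and a benzyl substituent. Going round the ring, the atoms run C9, C4, C2, C1, C5, O6, and the benzyl group stands on C5. Cutting C4-C9 and C5-O6 releases C9 with O6 and the carbonyl oxygen as `O=[C:9]=[O:6]`, while C5, C1, C2 and C4 stay behind as the chain of `[CH2:4]=[CH:2]/[CH:1]=[CH:5]/Cc1ccccc1`. No new bond joins atoms that were apart. The other changes are changes of order: C4-C2 rises to a double bond, C1-C5 rises to a double bond, O6-C9 rises to a double bond, and C2-C1 drops to a single bond.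

How high does the saddle point of this step lie, from which minimum is that height counted, and what becomes of the number at another level on the same structures? What follows is electronic energy at ωB97M-V/def2-TZVP on geometries from B3LYP-D3(BJ)/def2-SVP in the gas phase wherever nothing else is named, with each barrier counted from the reactant at its lowest located minimum. For the loss of carbon dioxide from the ring, the calculation finds a barrier in electronic energy above the reactant at its lowest located minimum at ωB97M-V/def2-TZVP//B3LYP-D3(BJ)/def2-SVP in the gas phase that comes to 45.0 kcal/mol. The path leading back from the saddle point toward the ring has a minimum at its end, and that minimum is a starting point of its own. The same saddle point then carries a barrier in electronic energy above the minimum at the reactant end of the path at ωB97M-V/def2-TZVP//B3LYP-D3(BJ)/def2-SVP in the gas phase that comes to 42.1 kcal/mol.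

The next question concerns the level of theory. Keeping the structures of the saddle point and of the minima on both sides as B3LYP-D3(BJ)/def2-SVP gave them, the barrier in electronic energy above the reactant at its lowest located minimum in the gas phase is 39.7 kcal/mol at B3LYP-D3(BJ)/def2-SVP, 46.6 kcal/mol at M06-2X/def2-TZVP, 47.3 kcal/mol at ωB97X-D/def2-SVP and 45.0 kcal/mol at ωB97M-V/def2-TZVP. Two of these levels can be set directly against the one that supplied the geometries. In electronic energy in the gas phase, the change from B3LYP-D3(BJ)/def2-SVP to M06-2X/def2-TZVP//B3LYP-D3(BJ)/def2-SVP raises the barrier, counted from the reactant at its lowest located minimum, by 6.9 kcal/mol. For the remaining comparison, in electronic energy in the gas phase, the change from B3LYP-D3(BJ)/def2-SVP to ωB97X-D/def2-SVP//B3LYP-D3(BJ)/def2-SVP raises the barrier, counted from the reactant at its lowest located minimum, by 7.7 kcal/mol.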